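In `O=[C:5]=[CH:9]Br.Clc1ccccc1[CH:8]=[O:1]>>O=[C:5]1[C@H:9](Br)[C@@H:8](c2ccccc2Cl)[O:1]1`, the bonds to be made are C9-C8 and C5-O1, while C9-C5 and C8-O1 each drop to a single bond. On the left stand `O=C=CBr`, a bromoketene, and `O=Cc1ccccc1Cl`, an aromatic aldehyde with a chlorine atom on its ring. On the right stands `O=C1O[C@H](c2ccccc2Cl)[C@H]1Br`. The step drawn here, read from left to right, is a [2+2] cycloaddition of a ketene with a carbonyl compound to a beta-lactone.

Take the ketene. Its chain runs from the terminal oxygen through C5 to C9, and C5 carries two double bonds, one to that oxygen and one to C9. C5 bears no other group. C9 bears one hydrogen and one bromine atom, so a halogen stands directly on a reacting atom.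

The aldehyde brings its two reacting atoms in a single double bond, C8-O1. C8 bears one hydrogen and the aromatic ring. The chlorine atom stands on the ring carbon ortho to the one bonded to C8, so this halogen sits next to the reacting centre and not on it. O1 has no substituent.

The new connections pair the atoms crosswise: C9 of the ketene joins C8 of the aldehyde, and C5 of the ketene joins O1 of the aldehyde. Each partner thus gives a bonded pair of atoms to the new ring, C5 and C9 from one side, C8 and O1 from the other.

The product holds a four-membered ring. Going round it, one meets O1, C5, C9 and C8, and then O1 again. C5 keeps its oxygen as a carbonyl group outside the ring, and O1 is now the ring oxygen between C5 and C8. C9 still carries its bromine and hydrogen, and C8 still carries its hydrogen and the chlorinated aromatic ring, so the two halogen-bearing groups stand on neighbouring ring atoms. Both C9 and C8 are stereocentres in the product, each drawn with a defined configuration. No atom leaves: everything in the two partners ends up in the one product.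

Energies are electronic, at B3LYP-D3(BJ)/def2-SVP in the gas phase, counted from the complex of the two partners; how far a bond has come means the share made of its change in Wiberg bond order between the path's two ends. The barrier comes to 17.4 kcal/mol, the reaction energy to -26.4 kcal/mol. At the saddle point C9-C8 measures 2.57 Å (bond order 0.21) and C5-O1 measures 1.61 Å (bond order 0.60). 39%: so far, on the mean, the two forming bonds have come at the saddle point; over 342 steps of the class, computed alike, the median is 34%, and the middle eight tenths run from 29% to 41%: this step lies inside that span. Halved at the median of their reaction energies, -30.7 kcal/mol, these steps show a median of 32% at the saddle points of the more downhill half and of 36% in the other half: 4 points apart, the more downhill half the less far along, but step by step the tie is weak (a correlation of +0.33 between reaction energy and progress; under +0.50): in this class the two halves do not part clearly; this step is of the less downhill half. Beside two other classes computed alike, from the most downhill on, each with its median reaction energy and the median of how far the bonds have come at its saddle points: a loss of carbon dioxide from a dioxazolone to an isocyanate (the Lossen type), 65 steps: -46.0 kcal/mol, 45%; this step's class, 342 steps: -30.7 kcal/mol, 34%; an ester pyrolysis (syn elimination of an acid from a carboxylic or carbonic ester), 54 steps: +9.6 kcal/mol, 53%. In this step's class the bonds have come within 7 points of the class's median in eight of ten or more of the steps: so much to allow for on a next step of the class.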